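Bonds to make and break in `C/[C:3]([CH3:2])=[CH:4]/[CH-:1][N+:6]#[C:9]c1ccccc1F>>C[C:3](=[CH2:2])/[CH:4]=[CH:1]\[N:6]=[CH:9]\c1ccccc1F`: H2-C9 forms and H2-C2 breaks. The step drawn here, read from left to right, is a [1,6] shift of hydrogen from a methyl group, cis to the dipole on the far carbon of the vinyl group, to the nitrile carbon of a C-vinyl nitrile ylide, giving a 2-azatriene.

Reading the drawing atom by atom: C2 is one of the two methyl carbons on C3, C3 is double-bonded to C4, and C4 is joined to C1. C1 carries the negative formal charge and N6 the positive one. C9 is the nitrile carbon, it bears the fluorophenyl ring, and N6 sits between it and C1. In the product both formal charges are gone and the former H2 stands on C9. C2-C3 rises to a double bond, C3-C4 drops to a single bond, C4-C1 rises to a double bond, and N6-C9 drops from a triple to a double bond.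

Note for later: the saddle point and the minima on both sides were optimised at B3LYP-D3(BJ)/def2-SVP in the gas phase. Every other level here is a single point on those geometries. Open questions: how high is the barrier for carrying H2 from C2 to C9, and how far does that number differ from level to level? What does the energy of the whole step come to at each level?

Unless something else is named, barriers are counted from the reactant at its lowest located minimum and given in electronic energy, in the gas phase, at B3LYP-D3(BJ)/def2-SVP. Start with the geometry's own level, which has a barrier of 12.3 kcal/mol above the reactant at its lowest located minimum, in electronic energy at B3LYP-D3(BJ)/def2-SVP in the gas phase. Taking the single points one level at a time, the calculation has a barrier of 14.9 kcal/mol above the reactant at its lowest located minimum, in electronic energy at M06-2X/6-31G(d)//B3LYP-D3(BJ)/def2-SVP in the gas phase. Then comes a barrier of 14.0 kcal/mol above the reactant at its lowest located minimum, in electronic energy at ωB97X-D/6-311+G(d,p)//B3LYP-D3(BJ)/def2-SVP in the gas phase. The remaining entry for my notes is a barrier of 14.7 kcal/mol above the reactant at its lowest located minimum, in electronic energy at ωB97X-D/def2-TZVP//B3LYP-D3(BJ)/def2-SVP in the gas phase.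

Now the product end of the step, in the same order. The geometry's own level has a reaction energy of -25.2 kcal/mol between the reactant and the product, each at its lowest located minimum, in electronic energy at B3LYP-D3(BJ)/def2-SVP in the gas phase. The next entry is a reaction energy of -27.8 kcal/mol between the reactant and the product, each at its lowest located minimum, in electronic energy at M06-2X/6-31G(d)//B3LYP-D3(BJ)/def2-SVP in the gas phase. Then comes a reaction energy of -26.9 kcal/mol between the reactant and the product, each at its lowest located minimum, in electronic energy at ωB97X-D/6-311+G(d,p)//B3LYP-D3(BJ)/def2-SVP in the gas phase. The set closes with a reaction energy of -26.3 kcal/mol between the reactant and the product, each at its lowest located minimum, in electronic energy at ωB97X-D/def2-TZVP//B3LYP-D3(BJ)/def2-SVP in the gas phase.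

Back to the barrier, this time as shifts against the geometry's own level, keeping the order of levels used above. Taking the single-point levels in turn, from B3LYP-D3(BJ)/def2-SVP to M06-2X/6-31G(d)//B3LYP-D3(BJ)/def2-SVP the barrier, counted from the reactant at its lowest located minimum, rises by 2.6 kcal/mol; both barriers are in electronic energy in the gas phase. Next on the page, from B3LYP-D3(BJ)/def2-SVP to ωB97X-D/6-311+G(d,p)//B3LYP-D3(BJ)/def2-SVP the barrier, counted from the reactant at its lowest located minimum, rises by 1.7 kcal/mol; both barriers are in electronic energy in the gas phase. And for the remaining level, from B3LYP-D3(BJ)/def2-SVP to ωB97X-D/def2-TZVP//B3LYP-D3(BJ)/def2-SVP the barrier, counted from the reactant at its lowest located minimum, rises by 2.4 kcal/mol; both barriers are in electronic energy in the gas phase.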